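`CC(=O)[N-:1][N+:3](C)=[CH2:2].N#CC[C:6]#[CH:8]>>CC(=O)[N:1]1[N:3](C)[CH2:2][C:6](CC#N)=[CH:8]1`

`CC(=O)[N-:1][N+:3](C)=[CH2:2].Fc1cccc([C:6]#[CH:8])c1>>CC(=O)[N:1]1[N:3](C)[CH2:2][C:6](c2cccc(F)c2)=[CH:8]1`

The two reactions drawn here belong to one class: read from left to right, each is a 1,3-dipolar cycloaddition of an azomethine imine to an alkyne.

Same in both reactions: the azomethine imine. Its three-atom chain runs through C2, N3 and N1. C2 is a methylene end, double-bonded to N3; N3 carries a methyl group and the formal positive charge; N1 carries an acetyl group and the formal negative charge. Also shared: the alkyne is terminal in each case, with C8 bearing the hydrogen and C6 bearing the substituent.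

The same two bonds form in both. C2-C6 joins the methylene end to the substituted alkyne carbon, and N1-C8 joins the negatively charged nitrogen to the terminal alkyne carbon. No bond breaks as drawn. C2-N3 drops to a single bond, and the triple bond C6-C8 drops to a double bond.

The one thing that changes is the group on C6, so it sits directly on an atom that gains a bond. In the cyanomethyl member it is a methylene carbon carrying a cyano group. In the 3-fluorophenyl member it is a benzene ring attached through one ring carbon, with fluorine meta to that carbon.

Each product holds a five-membered ring with two adjacent nitrogens. Going round it: N1, N3, C2, C6, C8. The acetyl group remains on N1 and the methyl group on N3, the formal charges are gone, and C6 still carries its member's group.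

A barrier means, for both members, the height above the separated molecules; the energies in both media rest on the geometries optimised in the gas phase; no lower barrier is named where the two lie within 1.0 kcal/mol; every barrier below is an electronic energy at B3LYP-D3(BJ)/def2-SVP.

The cyanomethyl member's barrier stands at 6.1 kcal/mol and the 3-fluorophenyl member's at 7.6 kcal/mol in the gas phase: the cyanomethyl member has the lower barrier, by 1.5 kcal/mol.

In a conductor-like polarizable continuum model of acetonitrile the barrier is 9.8 kcal/mol for the cyanomethyl member and 10.2 kcal/mol for the 3-fluorophenyl member; the gap, 0.4 kcal/mol, is too close to call.

From the gas phase to the conductor-like model of acetonitrile the cyanomethyl member's barrier moves by +3.7 kcal/mol and the 3-fluorophenyl member's by +2.6 kcal/mol; the 3-fluorophenyl member's barrier less the cyanomethyl member's makes a gap of +1.5 kcal/mol before the change and of +0.4 kcal/mol after, a move of 1.1 kcal/mol.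

Taking the counted pairs of the class together, 150 pairs of 171 reactions, the same change of medium moves a barrier by 3.3 kcal/mol in the median and a pair's gap by 0.6 kcal/mol, sizes without sign; eight of ten gaps move by 1.2 kcal/mol or less; of the 104 pairs whose gap is called in the gas phase, the order in the conductor-like model of acetonitrile is the same in 83, the reverse in none and too close to call in 21; the class's count takes in this pair too.

With a further pair of the class in view, the gap in the gas phase stands for the gap in the conductor-like model of acetonitrile, give or take 1.2 kcal/mol in eight cases of ten; against a gap's 0.6 kcal/mol, a barrier's own median move is 3.3 kcal/mol: twice as much or more; what is counted is what the change of medium does to a pair's gap, not the error of the continuum model.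

The gap of this pair moves by 1.1 kcal/mol, which lies within the 1.2 kcal/mol that covers eight cases of ten; the cyanomethyl member has the lower barrier in the gas phase; in the conductor-like model of acetonitrile the two are too close to call.

How often such an estimate holds was counted on some computed cases of the class; for further cases it may hold less often.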